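Every bond stays in place on both sides of this step, and the same drawing serves for start and end: `c1(cc(c[cH:5][c:9]1[N:3]1[C@H:2]([CH2:4][CH2:6][C@H:1]([CH2:10]c2ccc(c(F)c2)F)[CH2:7]1)[c:8]1ccc(cc1)Cl)Cl)Cl`. I follow the saturated ring, C1-C7-N3-C2-C4-C6, for that is the part that moves. The step is a piperidine ring moving out of its chair. Three arms ride along with it: a difluorobenzyl group on C1, a chlorophenyl group on C2 and a dichlorophenyl group on N3. Behind the structures and energies stands OrbMol v2, a neural network potential. First I want to know where the arms stand. In the chair, C10 on C1 is axial and C8 on C2 is axial. The path starts from this chair, which need not be the lower one.

The forecaster read the starting chair as less strained than it first appeared, with the aryl group C8 kept out of the plane of the nitrogen substituent, where the twisted ring C9 and its ortho chlorine would have collided with it. The benzyl group C10 had only one real axial hydrogen partner, on C4, because N3 carried none, though contacts between C8 and the axial hydrogens on C6 and C7 raised the chair somewhat. The forecaster took N3 as flattened by conjugation with its aryl ring, which made the ring easier to twist at that end, and placed most of the eclipsing cost on the C4-C6 and C1-C6 bonds. Starting from a plain saturated ring, the forecaster marked both the barrier and the end form down, because the flattened nitrogen softened the torsions and the end form could ease the axial contacts by moving both groups outward. Against that, moving C8 outward renewed its crowding with ring C9 and gave up some attractive contact between the rings, which held the end form above the start.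

Now I turn to the calculation. The potential imitates ωB97M-V in def2-TZVPD. I begin with the two ends of the path. A chair lies at the start and a boat-like form at the end. What does the ring do along the way? In the chair the total pucker of the ring is 0.56 Å, at the top of the barrier 0.58 Å, in the boat-like form 0.78 Å. Where does the nitrogen go? The angle sum at N3 reads 347° at the top of the barrier, against about 345° in the chair and about 350° in the boat-like form. How far does the dichlorophenyl ring turn? At the top of the barrier the tilt about N3-C9, counted from flat, comes to about 75°.

How tall is the climb? The zero is the starting minimum, with gas-phase electronic energy. I read off a barrier of 8.6 kcal/mol. The path was followed from a single initial conformer. Now I hold the forecast against that figure. For the barrier the forecast came to 8.5 kcal/mol, 0.1 kcal/mol too low. Next I take the end of the path. Counted from the start, the final form is 3.2 kcal/mol higher. I also note a return barrier of 5.4 kcal/mol. The forecast of 3.5 kcal/mol for end minus start was 0.3 kcal/mol too high. I stop where the path stops. This is the first leg of a ring inversion; the way on to the other chair was not computed.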